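Question: for the step `[H]/[N:1]=[C:7](/C)C(=C)[CH:8](N)[OH:6]>>C=C([CH:7](C)[NH2:1])[C:8](N)=[O:6]`, how high is the barrier, how long are the two breaking bonds at the saddle point, and where does the transition state lie between the two sides?

The forecaster thought of a double hydrogen transfer inside one molecule on seeing the structures. It reasoned that H8 would go from one carbon to another with hydride character, and that H6 would go as a proton from oxygen to nitrogen. The forecaster pictured the proton transfer as a comfortable six-membered arrangement. The forecaster argued that H8 would have to bridge two carbons that share a common neighbour, and it thought that this tight arrangement would decide the height of the barrier. The forecaster judged that the easy proton relay and the developing carbonyl group should help. It reasoned that the amino group on C8 should help as well. From this the forecaster guessed a barrier of middling height. The forecaster assumed that the product, with its amide group, would be the more stable side, and it reasoned that this should pull the transition state toward the reactant. It argued that the hydride bridge could not form unless C8-H8 were stretched a good deal, so it concluded that the transition state would be central. The forecaster expected the hydride transfer to be the more advanced of the two transfers. It therefore guessed a clearly lengthened C8-H8 and expected O6-H6 to be only a little stretched.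

Now the structures as drawn. In the reactant `[H]/[N:1]=[C:7](/C)C(=C)[CH:8](N)[OH:6]` C8 carries the hydroxyl group, an amino group and H8, and C7 is doubly bonded to N1. In the product `C=C([CH:7](C)[NH2:1])[C:8](N)=[O:6]` the former H8 sits on C7 and the former H6 on N1. Between these pictures C7-H8 forms and N1-H6 forms, C8-H8 breaks and O6-H6 breaks. C8-O6 rises to a double bond, and C7-N1 drops to a single bond. The reacting atoms form a ring of six atoms at the transition state.

For the geometry there, the calculation gives C7-H8 at 1.39 Å and N1-H6 at 1.93 Å and C8-H8 at 1.65 Å and O6-H6 at 1.00 Å at the transition state. A word on terms: by bond order is meant the Wiberg bond order in the IAO basis, by charge the IAO charge, at B3LYP-D3(BJ)/def2-SVP on the data set's geometries. On the two bonds of H8, the calculation finds that C8-H8 has made 67% of its change in bond order at the transition state, and C7-H8 has made 53% of its change in bond order. On the two bonds of H6, it finds that O6-H6 has made 14% of its change in bond order, and N1-H6 has made 11% of its change in bond order. Comparing the two breaking bonds: the bond order of C8-H8 at the transition state, 0.30, is smaller than that of O6-H6, 0.74. Over all four bonds, on average the four forming and breaking bonds stand at 36% of their change in bond order at the transition state. The hydrogen between the two carbons carries a charge of 0.00 e on H8, while the calculation puts a charge of 0.34 e on H6.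

The remaining question is one of energy. A convention comes with it: unless something else is named, an energy here is an electronic energy at B3LYP-D3/TZVP in the gas phase, and a barrier is counted from the reactant as the data set optimised it on its own. The RGD1 data set reports no path followed from this saddle point at a DFT level; it assigned the saddle point to this reaction with a trained classifier; the energies, at B3LYP-D3/TZVP, are the set's own, and the bond orders and charges are ours, at B3LYP-D3(BJ)/def2-SVP on the set's geometries. The calculation gives a 71.6 kcal/mol barrier in electronic energy at B3LYP-D3/TZVP in the gas phase (above the reactant as the data set optimised it on its own). Between the two sides it gives a reaction energy of -19.1 kcal/mol in electronic energy at B3LYP-D3/TZVP in the gas phase (between the molecules of the two sides, each as the data set optimised it on its own). For the way back it gives a 90.7 kcal/mol reverse barrier in electronic energy at B3LYP-D3/TZVP in the gas phase (above the product as the data set optimised it on its own).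

The verdicts come item by item. On the barrier: the blind forecast of 33.0 kcal/mol for the barrier in electronic energy at B3LYP-D3/TZVP in the gas phase (above the reactant as the data set optimised it on its own) came out 38.6 kcal/mol too low. On the carbon-hydrogen bond that breaks: the blind forecast of 1.38 Å for C8-H8 at the transition state came out 0.27 Å too short. On the oxygen-hydrogen bond that breaks: the forecast of 1.12 Å for O6-H6 came out 0.12 Å too long, which counts as a hit. On the position of the transition state: the blind forecast that the transition state would be central does not hold: this is an early transition state.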